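On seeing `CC(CC(=O)O[C@H]([C@@H]1C/C(=C/CC(C)C)C(O1)=O)C[OH:4])C.Cn1c[n+:3]([C:8](=O)C)cc1.O=[C:6](C)[O-:1]>>CC(C/C=C1\C(=O)O[C@@H](C1)[C@@H](OC(=O)CC(C)C)C[O:4][C:8](C)=O)C.[OH:1][C:6](C)=O.[n:3]1ccn(C)c1` the forecaster thought that C8 would be a very good electrophile. The step is an acyl transfer from an acyl imidazolium ion to an alcohol, with a carboxylate taking the proton. The forecaster saw the structures, the bonds that change, the method and what was asked, but no number. The forecaster reasoned that the positive charge on the ring nitrogen would activate C8. It also reasoned that a stable neutral ring would be a good leaving group.

What, then, would make this step cost anything at all? In the gas phase the reactants should lie together as a tightly bound ion pair. The forecaster pictured the acetate held near both the hydroxyl group and the cation. With the charges cancelled and an ester made, the step should be strongly downhill. The forecaster judged that this would favour a fairly low barrier. Some cost should remain because the ion pair would be well stabilised at the start. The acetate would also have to keep its position while the hydroxyl oxygen approached C8.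

And where should H4 stand at the saddle point? The forecaster reasoned that an alcohol would be much less acidic than acetic acid. It concluded that H4 should stay on O4 until O4 had begun to bond to C8. Positive charge building on O4 was thought to make H4 much more acidic and to drive it toward the acetate. The hydroxyl bond should therefore be strongly stretched, with the transfer unfinished. H4 should sit somewhat closer to O4 than to O1.

Each of these claims needs a number behind it, and each number needs a source. The coordinates and energies rest on OrbMol v2 (a neural network potential). The potential approximates ωB97M-V/def2-TZVPD. Every electronic energy holds a correction from a small network taught on related steps at the potential's target DFT level. Energies are gas-phase electronic energy, measured from the minimum on the reactant side; at the reactant end the molecules lie together as one complex.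

What has to be known first is the energy balance of the step. It comes out as an energy change of -14.7 kcal/mol between the minima at either end, where the products remain together as one complex. And how large is the barrier? The calculation arrives at a barrier that comes to 7.2 kcal/mol. The blind forecast of 11.0 kcal/mol for the barrier turned out 3.8 kcal/mol too high. The start is one located arrangement of the partners, in one conformer, which need not be the lowest.

Next, what do the bonds at C8 look like? The reactant has a C8-N3 distance of 1.45 Å at the reactant end of the path, and the transition state has C8-N3 measuring 1.51 Å at the transition state. For the new bond to the hydroxyl oxygen, the product has O4-C8 at 1.37 Å at the product end, and the transition state has O4-C8 of length 1.98 Å at the saddle point.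

Distances alone leave open how much bonding is present. The bond orders are of Wiberg's kind, computed with GFN2-xTB. The optimised transition state has O4-C8 with a bond order of 0.29 in the transition state and C8-N3 with a bond order of 0.84. On the acetate, the oxygen receiving the proton gives C6-O1 with a bond order of 1.31.

That leaves the proton, and the question of how it is shared between the two oxygens. The transition state has O4-H4 with a bond order of 0.32 and H4-O1 with a bond order of 0.51. What do the distances say? For the hydroxyl bond, the reactant has O4-H4 at 1.00 Å at the path's reactant end, and the transition state has an O4-H4 distance of 1.26 Å at the saddle point. The forecast of 1.15 Å for O4-H4 ended up 0.11 Å too short. On the acetate side, the product has H4-O1 measuring 0.98 Å in the path's last minimum, and the transition state has an H4-O1 distance of 1.15 Å in the transition structure. The guess of 1.30 Å for H4-O1 came out 0.15 Å too long. Zero-point energy is left out of the electronic energies, while a hydrogen moves in this step. At the end of this path the imidazole has left the carbon; a shallow tetrahedral adduct on the way is not ruled out at the reference level.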